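`CO[c:6]1[cH:4][cH:2]o[cH:5]1.O=C[CH:3]=[CH2:1]`

Before any barrier is quoted, what has to be known is which atoms take part. The reacting atoms form a ring of six at the transition state: C1, C3, C2, C4, C6 and C5. Four of them, C2, C4, C6 and C5, come from the furan `CO[c:6]1[cH:4][cH:2]o[cH:5]1`, which bears a methoxy group on C6. The other two, C3 and C1, are the alkene carbons of `[CH2:1]=[CH:3]C=O`, where C3 bears the aldehyde group. Two bonds form: C2-C3 is a new bond, and C5-C1 is a new bond. C3-C1 drops to a single bond, and C4-C6 rises to a double bond. The product is the bicycle `COC1=C[C@@H]2O[C@H]1C[C@@H]2C=O`; the saddle point is endo, with the aldehyde partner s-cis.

How high is the saddle point? That question is incomplete until it says which kind of energy, from which zero, with which method and in which medium. A convention comes first: unless something else is named, an energy here is an electronic energy at ωB97M-V/def2-TZVP on geometries from B3LYP-D3(BJ)/def2-SVP in the gas phase, and a barrier is counted from the separated molecules. Under that convention the calculation gives a barrier of 9.7 kcal/mol in electronic energy above the separated molecules at ωB97M-V/def2-TZVP//B3LYP-D3(BJ)/def2-SVP in the gas phase.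

From where else can the count begin? With the complex of the two partners as zero, the same saddle point has a barrier of 12.1 kcal/mol in electronic energy above the complex of the two partners at ωB97M-V/def2-TZVP//B3LYP-D3(BJ)/def2-SVP in the gas phase. How far apart do the two zeros lie at the level of the geometries? There, counted from the complex of the two partners the barrier in electronic energy at B3LYP-D3(BJ)/def2-SVP in the gas phase is 5.9 kcal/mol higher than counted from the separated molecules. The depth of the complex is no sharp number here: in a double-zeta basis close partners borrow each other's basis functions, and that lowers both the complex and the transition state by a few kcal/mol against the separated molecules.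

What does the number become when the geometries are kept and only the method is exchanged? Side by side, on the geometries optimised at B3LYP-D3(BJ)/def2-SVP, the saddle point's and those of the minima on both sides, the barrier in electronic energy above the separated molecules in the gas phase comes to 3.3 kcal/mol at B3LYP-D3(BJ)/def2-SVP, 7.1 kcal/mol at M06-2X/6-311+G(d,p), 6.4 kcal/mol at ωB97X-D/def2-SVP, 10.5 kcal/mol at ωB97X-D/def2-TZVP and 9.7 kcal/mol at ωB97M-V/def2-TZVP. Each of these can be set against the geometry's own level. For one functional, in electronic energy in the gas phase, the change from B3LYP-D3(BJ)/def2-SVP to M06-2X/6-311+G(d,p)//B3LYP-D3(BJ)/def2-SVP raises the barrier, counted from the separated molecules, by 3.8 kcal/mol. For another, in the double-zeta basis, in electronic energy in the gas phase, the change from B3LYP-D3(BJ)/def2-SVP to ωB97X-D/def2-SVP//B3LYP-D3(BJ)/def2-SVP raises the barrier, counted from the separated molecules, by 3.1 kcal/mol. With the triple-zeta basis, in electronic energy in the gas phase, the change from B3LYP-D3(BJ)/def2-SVP to ωB97X-D/def2-TZVP//B3LYP-D3(BJ)/def2-SVP raises the barrier, counted from the separated molecules, by 7.2 kcal/mol.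

What remains to ask is the medium. For toluene in one continuum model, going from the gas phase to a conductor-like polarizable continuum model of toluene at B3LYP-D3(BJ)/def2-SVP, in electronic energy, moves the barrier, counted from the separated molecules, by 0.6 kcal/mol, which counts as about the same. In the other model of that solvent, going from the gas phase to the SMD (solvation model based on density) continuum model of toluene at B3LYP-D3(BJ)/def2-SVP, in electronic energy, moves the barrier, counted from the separated molecules, by 0.5 kcal/mol, which counts as about the same. For acetonitrile, going from the gas phase to the SMD (solvation model based on density) continuum model of acetonitrile at B3LYP-D3(BJ)/def2-SVP, in electronic energy, moves the barrier, counted from the separated molecules, by 0.5 kcal/mol, which counts as about the same.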